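`C[Si](C)(C)O[C:1]1=[CH:4][C:3](=O)[C@H:7]1C#N`

The bonds that have to be made and broken in this step are those among the labelled ring atoms, C3-C7, C3-C4, C1-C7 and C4-C1, in `C[Si](C)(C)O[C:1]1=[CH:4][C:3](=O)[C@H:7]1C#N>>C[Si](C)(C)O/[C:1]([CH:4]=[C:3]=O)=[CH:7]\C#N`. As drawn, from left to right, this step is an electrocyclic ring opening of a cyclobutenone to a vinylketene. The reactant holds a four-membered ring made of carbon alone. Its atoms run in the order C1, C4, C3, C7, and C7 is bonded back to C1. C1 and C4 share the one carbon-carbon double bond of the ring. C1 carries a trimethylsilyloxy group through its oxygen, and C4 carries one hydrogen. C3 is the carbonyl carbon, with its oxygen outside the ring. C7 is the saturated ring atom and the one stereocentre as drawn: it carries a hydrogen and a cyano group, and it is bonded to both C1 and C3. One bond is lost outright: C3-C7 breaks, and the ring opens there. No bond forms between atoms that were unbonded in the reactant. The other three bonds keep their atoms and change their order: C3-C4 rises to a double bond, C1-C7 rises to a double bond, and C4-C1 drops to a single bond. The bonds within the trimethylsilyloxy group and the cyano group stay as drawn on both sides. The product is an open chain in which C3 bears two double bonds, one to its oxygen and one to C4. C7 is no longer a stereocentre, and the new double bond from C1 to C7 has the silyloxy oxygen and the cyano group on the same side as drawn. The geometries come from B3LYP-D3(BJ)/def2-SVP; the barriers, electronic energies in the gas phase, count from the minimum at the reactant end of the path. Between B3LYP/def2-SVP and B3LYP-D3(BJ)/def2-SVP this step's barrier moves by -0.5 kcal/mol: from 15.1 kcal/mol to 14.6 kcal/mol. Over 95 steps of the class, computed alike, that change has a median of -0.6 kcal/mol; its middle eight tenths run from -1.0 kcal/mol to -0.3 kcal/mol: this step lies inside that span. A next step of this class computed alike: its barrier at B3LYP/def2-SVP plus the class's median, give or take 0.4 kcal/mol, is what to expect at B3LYP-D3(BJ)/def2-SVP: it held in eight of ten or more of these steps. On this step itself 15.1 kcal/mol with the median added gives 14.5 kcal/mol, 0.1 kcal/mol from the 14.6 kcal/mol at B3LYP-D3(BJ)/def2-SVP: within that allowance; without the median added the miss is 0.5 kcal/mol; this step is one of the 95 steps counted.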